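Look at the two molecules as drawn, and at the groups that sit on their reacting atoms: `c1ccc([C:7]#[N+:9][CH2-:1])cc1.Brc1ccc([C:6]#[CH:8])cc1>>Brc1ccc([C:6]2=[CH:8][C:7](c3ccccc3)=[N:9][CH2:1]2)cc1`. The step drawn here, read from left to right, is a 1,3-dipolar cycloaddition of a nitrile ylide to an alkyne.

What do you find in the first molecule? It has a chain of three reacting atoms: C7, N9 and C1. C7 carries an unsubstituted phenyl ring and stands in a triple bond to N9. N9 carries the formal positive charge and has no substituent beyond its two neighbours in the chain. C1 is a methylene end, with two hydrogens and the formal negative charge.

And the second molecule? Its reacting atoms are the two carbons of the alkyne. C6 carries a phenyl ring with a bromine para to the alkyne, and C8 carries one hydrogen.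

Which atoms meet? Read the labels across the arrow, and you will see that two bonds form. C7-C8 forms between the phenyl-bearing end of the ylide and the hydrogen-bearing carbon of the alkyne. C1-C6 forms between the methylene end and the carbon with the bromophenyl group. C8-C6, a triple bond in the alkyne, drops to a double bond.

What is new in the product? You now have a five-membered ring of one nitrogen and four carbons, and the molecule as drawn carries no formal charges. C7 keeps its phenyl ring and now has a double bond to N9, while C1 is a ring methylene joined to C6.

Gas phase, electronic energies, barriers from the separated molecules; the geometries come from B3LYP-D3(BJ)/def2-SVP. 10.4 kcal/mol at B3LYP/def2-SVP, 4.1 kcal/mol at B3LYP-D3(BJ)/def2-SVP: this step's barrier moves by -6.3 kcal/mol between the two. In its class, 31 steps computed alike, the same change comes to -6.4 kcal/mol in the median and to between -11.5 kcal/mol and -5.6 kcal/mol in eight of ten: this step lies inside that span. A next step of this class computed alike: its barrier at B3LYP/def2-SVP plus the class's median, give or take 5.1 kcal/mol, is what to expect at B3LYP-D3(BJ)/def2-SVP: it held in eight of ten or more of these steps. For this step too the sum came within the allowance: 4.0 kcal/mol, 0.1 kcal/mol from its barrier at B3LYP-D3(BJ)/def2-SVP; taken as it is, the barrier at B3LYP/def2-SVP misses that at B3LYP-D3(BJ)/def2-SVP by 6.3 kcal/mol; this step is itself among the 31 steps counted.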